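`N/[CH:7]=[C:5](N)/[N:2]=[CH:6]\O`

Which bonds have to be made and broken between C5, C6, C7 and N2 in `N/[CH:7]=[C:5](N)/[N:2]=[CH:6]\O>>N[CH:7]1[CH:6](O)[N:2]=[C:5]1N`? The steps classed with this one are steps that start from one molecule, taken from a public data set and computed anew; they share one pattern of bonds with it: a carbon-carbon bond forms, a carbon-nitrogen single bond becomes a double bond, a carbon-carbon double bond becomes a single bond and a carbon-nitrogen double bond becomes a single bond. In the steps of one class the same bonds change and the same ones share an atom; the members have at most 10 non-hydrogen atoms.

Take the reactant from one end of its chain to the other. What do you find at each atom? C7 carries an amino group and one hydrogen, and a double bond joins it to C5. C5 carries another amino group and a single bond to N2. A double bond joins N2 to C6, and C6 carries a hydroxyl group and one hydrogen. You are looking at an open chain, with no ring and no formal charge drawn anywhere.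

Which atoms have to be joined? The two ends of the chain, C6 and C7: C6-C7 is the one new bond, and no bond breaks outright. What happens to the bonds in between? C5-C7 drops to a single bond, C5-N2 rises to a double bond, and C6-N2 drops to a single bond.

What do you have at the end of the step? You have a ring of four atoms, closed by C6-C7, whose one double bond now lies between C5 and N2. C5 bears its amino group on that double bond, and C6 and C7 each bear their group and hydrogen on a ring carbon with single bonds only.

Counted from the minimum at the reactant end of the path: electronic energies, gas phase, geometries from B3LYP-D3(BJ)/def2-SVP throughout. The barrier of this step: 41.4 kcal/mol at M06-2X/def2-TZVP; 40.0 kcal/mol at ωB97M-V/def2-TZVP; the move, -1.4 kcal/mol. For that change the class's median is -2.1 kcal/mol over 289 steps computed alike; eight of ten lie between -2.8 kcal/mol and -1.5 kcal/mol; this step lies over the upper end of that span. For a next step of this class computed alike, add the class's median to its barrier at M06-2X/def2-TZVP and allow 0.7 kcal/mol either way for the barrier at ωB97M-V/def2-TZVP: eight of ten or more of the counted steps lay inside. Taken as it is, this step's barrier at M06-2X/def2-TZVP misses the one at ωB97M-V/def2-TZVP by 1.4 kcal/mol; with the median added the sum reads 39.3 kcal/mol and misses by 0.7 kcal/mol: within the allowance; the allowance is the longer of the span's two sides from the median, so a step beyond the end nearer the median can still lie within the allowance. The 289 steps counted include this step.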